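`C[C@@H](N)C(=O)Nc1nc([C:2](C)=[O:3])c(-c2cccnc2)s1.[FeH2:9]<-1<-2(<-[C-]#[O+])<-[P:8](C(C)C)(CC[NH:7]2CC[P:6]1(C(C)C)C(C)C)C(C)C`

The organic partner is a methyl ketone, its carbon C2 bonded to O3 and to a thiazole ring that also carries a pyridine ring and an alanine amide. The step runs `C[C@@H](N)C(=O)Nc1nc([C:2](C)=[O:3])c(-c2cccnc2)s1.[FeH2:9]<-1<-2(<-[C-]#[O+])<-[P:8](C(C)C)(CC[NH:7]2CC[P:6]1(C(C)C)C(C)C)C(C)C>>C[C@@H](N)C(=O)Nc1nc([C@H:2](C)[O-:3])c(-c2cccnc2)s1.[FeH+:9]<-1<-2(<-[P:8](C(C)C)(C(C)C)CC[NH:7]2CC[P:6]1(C(C)C)C(C)C)<-[C-]#[O+]`. The step is the shift of a hydride from a pincer complex of iron to a carbonyl group, as far as the ion pair. In the drawing C2-H9a forms while Fe9-H9a breaks. The energies and coordinates come from OrbMol v2 (a neural network potential). The two drawn molecules make up a single complex at the start. In the starting complex Fe9 bears carbon monoxide and an amine pincer with two diisopropylphosphino arms. Its N7 is tied to P6 and to P8 through ethylene bridges, which closes a pair of five-membered rings at Fe9. Fe9 also carries the hydrides H9a and H9b, and N7 carries H7. In the drawing an arrow marks a bond for which the ligand gives both electrons. All three points were computed as singlets.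

The forecaster was given the drawing, the kind of step, the method and a note on the starting form, but no number. The forecaster reasoned that H9b, across the metal from H9a, loosened Fe9-H9a and left H9a strongly hydridic, with both electron-rich phosphine arms feeding the iron and the carbon monoxide only partly offsetting them. It judged C2 a good acceptor, with the electron-poor thiazole ring helping to carry the negative charge building on O3. It expected H7 on N7 to stay in contact with O3 throughout, tightening as the alkoxide formed, and it took that contact as the main support for an outer-sphere delivery needing no vacant site on iron. Against this it weighed the cost of separating charge and the open site left on the cationic iron, and it concluded that the ion pair, held by that contact and by electrostatic attraction, lay modestly uphill. From that it reasoned that the saddle point came only slightly late, with a modest barrier and H9a roughly midway between iron and carbon.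

OrbMol v2 approximates ωB97M-V/def2-TZVPD, and a small network trained at that level on similar steps corrected its electronic energies. The electronic energies include no zero-point energy, while a hydrogen moves in this step. Counting starts at the starting minimum, in gas-phase electronic energy. The step takes a climb of 8.8 kcal/mol to the saddle point. One conformer and arrangement of the partners was followed, and a lower one is not ruled out. For the barrier the guess was 10.0 kcal/mol, 1.2 kcal/mol too high. The end lies 3.2 kcal/mol above the start. The guess for the end minus the start, 5.0 kcal/mol, ended up 1.8 kcal/mol too high. Now for the lengths. C2-H9a is 1.63 Å in the transition structure, and Fe9-H9a is 1.65 Å at the saddle. For C2-H9a at the transition state the forecast was 1.60 Å, 0.03 Å too short. For Fe9-H9a in the transition structure the guess came to 1.72 Å, 0.07 Å too long. O3···H7 is 1.82 Å at the saddle point, and N7-H7 is 1.03 Å at the saddle point. At the saddle point O3-C2 stands at 1.25 Å, and at the transition state Fe9-H9b stands at 1.54 Å. At the saddle point Fe9-N7 measures 2.07 Å, and Fe9-P6 reads 2.21 Å at the saddle. Fe9-P8 is 2.19 Å at the saddle point. H7 stays on N7, and at the end it holds O3 in an ion pair, and its own move was not followed. At the end H9a still bridges to Fe9, a contact that is not drawn. No bond lengths are given for the start and the end, as too few were checked. Just this step of the cycle was computed.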